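Let us start with what the forecaster has in front of it, and what it lacks. It has the two drawn structures, `c1cc([C@H:8]([CH2:7][CH:1]=[CH2:5])[CH:9]=[CH2:3])co1` going to `c1cc(/[CH:8]=[CH:9]\[CH2:3][CH2:5][CH:1]=[CH2:7])co1`, the list of bonds that change, and the method. It has no number of the calculation at all.

We read the drawing ourselves. Six carbons carry the change: C5, C1, C7, C8, C9 and C3. C5-C3 forms between the two terminal alkene carbons. C7-C8 breaks. C1-C7 rises to a double bond and C8-C9 rises to a double bond. C5-C1 drops to a single bond and C9-C3 drops to a single bond. The furan ring hangs on C8, one end of the bond that is lost. In the product C8 is an alkene carbon and is still attached to the furan ring. The reacting atoms form a ring of six atoms at the transition state, in a chair.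

Now the forecaster's route. The forecaster reasoned that allylic character would develop at C8 and that the furan ring would conjugate with it. It reasoned that the product alkene, joined to the ring, should make the step exothermic. Both effects were expected to bring the barrier under that of the unsubstituted hexadiene. The forecaster thought that the ring should let bond breaking run ahead of bond forming, so that the forming end would be the more open one. C5-C3 was therefore expected to be somewhat longer than C7-C8 at the saddle point. On position, the forecaster argued that the pericyclic nature of the shift should keep the transition state near the middle of the path, and its guess was central.

We go to the geometry. In the reactant the bond that is to go stands as C7-C8 at 1.56 Å at the reactant end of the path, and the new bond ends as C5-C3 at 1.55 Å at the product end of the path. At the optimised saddle point we find C5-C3 at 2.18 Å at the transition state. On this forming distance, the forecast of 2.25 Å for C5-C3 is 0.07 Å longer than the calculated value and counts as a hit. The other sigma bond appears as C7-C8 at 2.13 Å. The forecast of 2.08 Å for C7-C8 is 0.05 Å shorter than the calculated value and counts as a hit. Setting the two side by side, C5-C3 at the transition state, 2.18 Å, is longer than C7-C8, 2.13 Å. The structure carries a single imaginary frequency of 475i cm-1; of the stretching of the two forming and breaking bonds in the imaginary mode, C5-C3 makes up 53%.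

How far have the bonds come? A word on definitions: bond orders are Wiberg bond orders in the IAO basis and charges are IAO charges, at B3LYP-D3(BJ)/def2-SVP. The two sigma bonds show up as C5-C3 with a bond order of 0.41 at the transition state and C7-C8 with a bond order of 0.43. The bonds drawn as gaining double-bond character come as C1-C7 with a bond order of 1.43 and C8-C9 with a bond order of 1.37, and the two former double bonds as C5-C1 with a bond order of 1.48 and C9-C3 with a bond order of 1.50. In terms of progress, C5-C3 stands at 41% of its change in bond order, and C7-C8 stands at 55% of its change in bond order. We also note that the two forming and breaking bonds have made 48% of their change in bond order on average, with a synchronicity of 0.86 at the transition state, and that the path runs in one stage. As to where the saddle point lies along the path, the blind forecast that the transition state would be central holds: this is a central transition state.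

That leaves the energies, and we fix the convention before writing any on the board: the level is ωB97M-V/def2-TZVP//B3LYP-D3(BJ)/def2-SVP in the gas phase and the energies are given in electronic energy, unless something else is named; a barrier is counted from the reactant at its lowest located minimum. For the balance of the two sides the calculation gives a reaction energy in electronic energy between the separate, relaxed molecules of the two sides at ωB97M-V/def2-TZVP//B3LYP-D3(BJ)/def2-SVP in the gas phase that comes to -2.7 kcal/mol. The climb to the chair comes out as a 38.4 kcal/mol barrier in electronic energy above the reactant at its lowest located minimum at ωB97M-V/def2-TZVP//B3LYP-D3(BJ)/def2-SVP in the gas phase. For the height, the blind forecast of 29.0 kcal/mol for the barrier in electronic energy above the reactant at its lowest located minimum at ωB97M-V/def2-TZVP//B3LYP-D3(BJ)/def2-SVP in the gas phase lies 9.4 kcal/mol under the calculated value.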